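Look at what the drawing puts on or beside the reacting atoms: `F[C:5]([CH:4]=[CH2:8])=[CH2:9].C/[CH:3]=[CH:2]/[N+](=O)[O-]>>C[C@@H:3]1[CH2:8][CH:4]=[C:5](F)[CH2:9][C@H:2]1[N+](=O)[O-]`. The step drawn here, read from left to right, is a Diels-Alder reaction.

What do you have on the left? Two molecules. The diene `[CH2:8]=[CH:4][C:5](=[CH2:9])F` is a chain of four carbons, C8, C4, C5 and C9, with C8-C4 and C5-C9 drawn as double bonds. Its one substituent is a fluorine on the inner carbon C5, right beside the methylene end C9; the other end, C8, is a methylene too. The dienophile `C/[CH:3]=[CH:2]/[N+](=O)[O-]` is a nitroalkene: C3 carries a methyl group, C2 carries the nitro group, and the two groups stand trans across the double bond as drawn. What do you have on the right? One molecule, `C[C@@H]1CC=C(F)C[C@H]1[N+](=O)[O-]`, a six-membered carbon ring with one double bond in it.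

Which bonds are new? Two: C8-C3 forms and C9-C2 forms. The methyl-bearing carbon joins the end C8, and the nitro-bearing carbon joins the end C9. And which bonds are gone? No pair of bonded atoms comes apart. C8-C4, C5-C9 and C3-C2 each drop to a single bond, and C4-C5 rises to a double bond. The fluorine stands on that double bond, and the methyl and nitro groups stand on the neighbouring ring carbons C3 and C2, each drawn with a defined configuration.

A reaction energy here is the product side's energy less the reactant side's, taken between the separate, relaxed molecules of the two sides; throughout this class two molecules become one; energies, geometries and harmonic frequencies alike come from B3LYP-D3(BJ)/def2-SVP, gas phase; each species counts as an ideal gas at 1 atm, 298.15 K. The electronic reaction energy of this step, -47.2 kcal/mol, becomes -27.7 kcal/mol in free energy: the correction amounts to +19.5 kcal/mol. By itself the entropy term is +15.2 kcal/mol: of two molecules' translation and rotation only one molecule's is left in the product; zero-point energy and thermal enthalpy make up the other +4.3 kcal/mol of the correction. Whatever the class, over 22,021 computed steps in which two molecules become one, the largest with 28 non-hydrogen atoms, the middle one of the corrections is +18.1 kcal/mol; four in five stay between +16.1 kcal/mol and +19.7 kcal/mol; for a step whose class is not counted, that gives: electronic reaction energy plus 18.1 kcal/mol, margin 2.0 kcal/mol. That margin comes from the classes counted, most of them cycloadditions, and does not hold for every class: many steps that join two molecules add only about 15 kcal/mol. In this class by itself 4,078 steps are counted: a median correction of +18.9 kcal/mol, with four in five from +17.3 kcal/mol to +19.7 kcal/mol; the step told here stands inside that range. For a further step of the class: add 18.9 kcal/mol to its electronic reaction energy to obtain the one in free energy; margin 1.6 kcal/mol, as far as that range reaches from the median; neither margin says how accurate a reaction energy is at this level: each measures the spread of the correction. For this step the coarser estimate is -29.1 kcal/mol, the computed value -27.7 kcal/mol: 1.4 kcal/mol away, inside the coarser rule's margin of 2.0 kcal/mol. The class's rule on this step: -47.2 kcal/mol plus 18.9 kcal/mol gives -28.3 kcal/mol, 0.6 kcal/mol from the computed -27.7 kcal/mol, inside the class's margin of 1.6 kcal/mol; the nearer estimate is the class's.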